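Which bonds have to be made and which have to change when isopropyl azide and acrylamide combine as drawn in `CC(C)[N:5]=[N+:1]=[N-:4].NC(=O)[CH:6]=[CH2:9]>>CC(C)[N:5]1[N:1]=[N:4][C@H:6](C(N)=O)[CH2:9]1`, and what barrier does the calculation give for this step?

N5-C9 and N4-C6 form, and N5-N1 and C9-C6 each drop to a single bond. As drawn, from left to right, this step is a 1,3-dipolar cycloaddition of an azide to an alkene.

The azide, `CC(C)[N:5]=[N+:1]=[N-:4]`, is a chain of three nitrogen atoms. N5 carries the isopropyl group through its central carbon and is joined by a double bond to N1, the middle nitrogen, which has a formal positive charge. N1 is joined by a second double bond to N4, the terminal nitrogen, which has a formal negative charge and carries no substituent. The alkene, `[CH2:9]=[CH:6]C(N)=O`, has its carbon-carbon double bond between C6 and C9. C6 carries one hydrogen and the primary amide group, attached through the carbonyl carbon; C9 is the methylene end with two hydrogens. The labels pair the ends of the two molecules: the substituted nitrogen N5 bonds to the methylene carbon C9, and the bare terminal nitrogen N4 bonds to C6, the carbon with the amide group. Every old neighbour stays attached: N5 stays on N1, N4 stays on N1, and C6 stays on C9. N1-N4 is drawn as a double bond on both sides of the arrow. The product, `CC(C)[N:5]1[CH2:9][C@@H:6](C(N)=O)[N:4]=[N:1]1`, has a new five-membered ring of three nitrogens and two carbons, and its formal charges are gone. In it N5 bears the isopropyl group, C6 bears hydrogen and the amide group and is a stereocentre, drawn as one configuration, and C9 remains a methylene.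

In this class two molecules meet at the saddle point; level, geometries and harmonic frequencies: B3LYP-D3(BJ)/def2-SVP; ideal gases, 298.15 K, 1 atm each; barriers count from the separated molecules. Added here are the changes in zero-point energy and thermal enthalpy and the entropy term, which is minus the temperature times the change in entropy. The barrier goes from 7.3 kcal/mol in electronic energy to 22.3 kcal/mol in free energy: by +15.0 kcal/mol. By itself the entropy term is +14.2 kcal/mol: two molecules that moved freely are one unit at the saddle point, and that motion is now vibration. In the 470 reactions counted for this class the median correction is +13.9 kcal/mol, four in five from +12.9 kcal/mol to +15.1 kcal/mol; here it lies inside that range. What to try on a further reaction of the class: add 13.9 kcal/mol, allow a margin of 1.2 kcal/mol; at least four cases in five stayed inside that. 7.3 kcal/mol plus 13.9 kcal/mol makes 21.2 kcal/mol; computed: 22.3 kcal/mol; the gap, 1.1 kcal/mol, lies inside the margin.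

How often such an estimate holds was counted on some computed cases of the class; for further cases it may hold less often.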